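Nitrone plus chloroalkyne, notes for later. Start with what is drawn. The dipole is `c1ccc([N+:8](=[CH2:4])[O-:7])cc1`: C4 is a bare methylene end, double-bonded to N8; N8 carries the phenyl group and the formal plus charge; O7 is bonded to N8 and carries the formal minus charge. The other molecule is `Cl[C:2]#[CH:1]`: chlorine sits on C2, and C1 has only its hydrogen. Both C4 and O7 have to bond to the alkyne, so there are two ways to pair the ends.

In the path named substituted carbon at carbon, drawn as `c1ccc([N+:8](=[CH2:4])[O-:7])cc1.Cl[C:2]#[CH:1]>>Cl[C:2]1=[CH:1][O:7][N:8](c2ccccc2)[CH2:4]1`, C4-C2 forms and O7-C1 forms, giving `Cl[C:2]1=[CH:1][O:7][N:8](c2ccccc2)[CH2:4]1`. There C2 with its chlorine stands between C1 and C4 in the new ring, and C1 is joined to O7. In the path named substituted carbon at oxygen, drawn as `c1ccc([N+:8](=[CH2:4])[O-:7])cc1.Cl[C:2]#[CH:1]>>Cl[C:2]1=[CH:1][CH2:4][N:8](c2ccccc2)[O:7]1`, C4-C1 forms and O7-C2 forms, giving `Cl[C:2]1=[CH:1][CH2:4][N:8](c2ccccc2)[O:7]1`. There C2 with its chlorine stands between C1 and O7, and C1 is joined to C4. Each product has a ring of five atoms: C4, N8, O7 and the two alkyne carbons. Each path makes two new bonds, and in each the drawn C4-N8 double bond drops to a single bond and the C1-C2 triple bond drops to a double bond. The phenyl group stays on N8 in both.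

The forecaster reasoned that O7 would be the more electron-rich end of the dipole and C4 the more electrophilic one. It reasoned that the chlorine lone pair would push density onto the remote C1. It thought that the inductive pull of chlorine would leave C2 the more positive alkyne carbon. The forecaster judged that the polarization of both partners would call for C4 on C1 and O7 on C2. It argued that this pairing would also keep the forming carbon-carbon bond away from the chlorine. The forecaster expected that the substituted carbon at oxygen path would have the lower barrier, and it guessed a definite gap between the two paths.

The setting, unless another is named: electronic energy, ωB97M-V/def2-TZVP//B3LYP-D3(BJ)/def2-SVP, the gas phase, with a barrier measured from the separated molecules. First the barriers: the blind forecast that the substituted carbon at oxygen path would have the lower barrier holds: the barrier in electronic energy above the separated molecules at ωB97M-V/def2-TZVP//B3LYP-D3(BJ)/def2-SVP in the gas phase on the substituted carbon at oxygen path, 9.4 kcal/mol, is lower than that on the substituted carbon at carbon path, 10.7 kcal/mol. The blind forecast of 2.0 kcal/mol for the gap by which the substituted carbon at oxygen path would lie below the other, both barriers taken in electronic energy above the separated molecules at ωB97M-V/def2-TZVP//B3LYP-D3(BJ)/def2-SVP in the gas phase, came out 0.7 kcal/mol too large, which counts as a hit.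

At this fork, the substituted carbon at oxygen path is favoured over the substituted carbon at carbon path, of the paths computed, and the barrier in electronic energy above the separated molecules at ωB97M-V/def2-TZVP//B3LYP-D3(BJ)/def2-SVP in the gas phase of the substituted carbon at oxygen path lies 1.3 kcal/mol below that of the substituted carbon at carbon path.

Now the transition states. At each one the reacting atoms form a ring of five atoms. By bond order is meant the Wiberg bond order in the IAO basis, by charge the IAO charge, at B3LYP-D3(BJ)/def2-SVP. On position along the path, the transition state is early in both paths. The two paths are about the same in the mean share of their change in bond order that the two forming bonds have made, the charge on C4, the charge on O7 and the synchronicity, all at the transition state.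

The two alkyne carbons are the place to look next. One transition state carries -0.14 e on C2 at the transition state of the substituted carbon at carbon path, with -0.18 e on C1. The other carries -0.28 e on C1 at the transition state of the substituted carbon at oxygen path, with -0.06 e on C2.

Then the two ring products as drawn: the reaction energy in electronic energy between the separate, relaxed molecules of the two sides at ωB97M-V/def2-TZVP//B3LYP-D3(BJ)/def2-SVP in the gas phase on the substituted carbon at oxygen path, -59.0 kcal/mol, is lower than that on the substituted carbon at carbon path, -57.2 kcal/mol.

One last check, on the geometry's own level: the barrier in electronic energy above the separated molecules at B3LYP-D3(BJ)/def2-SVP in the gas phase on the substituted carbon at carbon path, 5.7 kcal/mol, and that on the substituted carbon at oxygen path, 5.0 kcal/mol, are about the same.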